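Which of the two molecules gives electrons to the other in `COC(=O)C[C:7](CC(=O)OC)=[N+:1]([O-])[O-].[CH2:4]=[O:3]>>COC(=O)C[C:7](CC(=O)OC)([N+:1](=O)[O-])[CH2:4][O-:3]`, and how high is the step?

We start from the frontier orbitals of the two molecules, and they need names. Partner A is `COC(=O)C[C:7](CC(=O)OC)=[N+:1]([O-])[O-]`, which bears N1 and C7, and partner B is `[CH2:4]=[O:3]`, which bears O3 and C4. One convention holds for every energy that comes: here the level is B3LYP-D3(BJ)/ma-def2-SVP (with p functions on hydrogen) in a conductor-like polarizable continuum model of dimethyl sulfoxide, energies are told in free energy (harmonic, 1 atm) and a barrier is measured from the complex of the two partners, save where something else is named; the geometries were optimised in that medium too.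

For the orbitals of the nitrogen-bearing molecule, the calculation places the HOMO of partner A at -5.3 eV and the LUMO of partner A at -0.5 eV. Its small companion has the HOMO of partner B at -7.7 eV and the LUMO of partner B at -1.7 eV. Two pairings of a filled orbital with an empty one are open to them. Which pairing has the narrower gap? The gap from the HOMO of partner B to the LUMO of partner A, 7.2 eV, is larger than the gap from the HOMO of partner A to the LUMO of partner B, 3.6 eV.

Now turn to the drawn structures and ask what has to change. In partner A, C7 carries two identical arms, each a methylene group leading to a methyl ester group. C7 is also double-bonded to N1, and N1 bears two oxygens, each with a negative formal charge. In partner B, C4 carries two hydrogens and a double bond to O3. One bond forms, C7-C4. On the product side, the bond from N1 to one of its oxygens rises to a double bond, and C7-N1 drops to a single bond. C4-O3 drops to a single bond as well, and O3 ends up with the negative charge. The step drawn here, read from left to right, is an addition of a nitronate to an aldehyde, the carbon-carbon step of the Henry reaction.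

Next comes the saddle point. Bond orders are Wiberg bond orders in the IAO basis. How long is the new bond there, and how far have three of the changing bonds come? The optimised structure has C7-C4 at 1.98 Å at the transition state. It also shows C7-C4 with a bond order of 0.48, C7-N1 with a bond order of 1.10 and C4-O3 with a bond order of 1.48. C7-C4 has covered 56% of the way to its product bond order, and the saddle point is central. The path then ends with C7-C4 at 1.66 Å at the product end of the path.

What does it cost to bend each partner into this shape? The electronic distortion energy of partner B at B3LYP-D3(BJ)/ma-def2-SVP (with p functions on hydrogen) in a conductor-like polarizable continuum model of dimethyl sulfoxide, 10.6 kcal/mol, is larger than that of partner A, 7.8 kcal/mol. Once bent, the two partners meet with an electronic interaction energy of -21.8 kcal/mol between the two distorted partners at the transition state at B3LYP-D3(BJ)/ma-def2-SVP (with p functions on hydrogen) in a conductor-like polarizable continuum model of dimethyl sulfoxide.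

Only now comes the height of the step, and with it the question of where the step ends. The calculation gives a barrier that comes to 5.0 kcal/mol in free energy (harmonic, 1 atm) above the complex of the two partners at B3LYP-D3(BJ)/ma-def2-SVP (with p functions on hydrogen) in a conductor-like polarizable continuum model of dimethyl sulfoxide. The far side of the saddle point brings us to a reaction energy of 4.9 kcal/mol in free energy (harmonic, 1 atm) between the minima at the two ends of the path at B3LYP-D3(BJ)/ma-def2-SVP (with p functions on hydrogen) in a conductor-like polarizable continuum model of dimethyl sulfoxide.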